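Which bonds have to be made and which undone in `COC(=O)[N-:6][N+:2](C)=[CH2:5].C[C:3](CO)=[CH2:7]>>COC(=O)[N:6]1[N:2](C)[CH2:5][C@@:3](C)(CO)[CH2:7]1`? C5-C3 and N6-C7 are the new bonds. C5-N2 drops to a single bond, and C3-C7 drops to a single bond. The product carries a five-membered ring, with the methyl group and the hydroxymethyl group on C3. As drawn, from left to right, this step is a 1,3-dipolar cycloaddition of an azomethine imine to an alkene. The transition state has the endo shape. It and the minima on both sides were optimised at B3LYP-D3(BJ)/def2-SVP, and each further level named below is a single point on those structures. Two questions stay open: how high is the barrier, and how far does its value differ from one level to the next?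

The level is B3LYP-D3(BJ)/def2-SVP in the gas phase, the energies are given in electronic energy and a barrier is counted from the separated molecules, unless something else is named. For the geometry's own level, the calculation gives a barrier of 2.9 kcal/mol at B3LYP-D3(BJ)/def2-SVP in the gas phase, in electronic energy, above the separated molecules. What separates the two sides of the reaction? The computed step has a -53.0 kcal/mol reaction energy at B3LYP-D3(BJ)/def2-SVP in the gas phase, in electronic energy, between the separate, relaxed molecules of the two sides.

What becomes of these numbers at B3LYP/6-31G(d)? The calculation puts the step at a barrier of 13.3 kcal/mol at B3LYP/6-31G(d)//B3LYP-D3(BJ)/def2-SVP in the gas phase, in electronic energy, above the separated molecules. For the two sides, it has a -42.1 kcal/mol reaction energy at B3LYP/6-31G(d)//B3LYP-D3(BJ)/def2-SVP in the gas phase, in electronic energy, between the separate, relaxed molecules of the two sides. How large is the shift? Going from B3LYP-D3(BJ)/def2-SVP to B3LYP/6-31G(d)//B3LYP-D3(BJ)/def2-SVP, in electronic energy in the gas phase, raises the barrier, counted from the separated molecules, by 10.4 kcal/mol.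

The next name to test is M06-2X/6-311+G(d,p). Here the step shows a barrier of 7.7 kcal/mol at M06-2X/6-311+G(d,p)//B3LYP-D3(BJ)/def2-SVP in the gas phase, in electronic energy, above the separated molecules. Its two sides are separated by a -54.4 kcal/mol reaction energy at M06-2X/6-311+G(d,p)//B3LYP-D3(BJ)/def2-SVP in the gas phase, in electronic energy, between the separate, relaxed molecules of the two sides. The shift needs stating too: going from B3LYP-D3(BJ)/def2-SVP to M06-2X/6-311+G(d,p)//B3LYP-D3(BJ)/def2-SVP, in electronic energy in the gas phase, raises the barrier, counted from the separated molecules, by 4.8 kcal/mol.

What of ωB97X-D/def2-TZVP? In the calculation the step has a barrier of 10.7 kcal/mol at ωB97X-D/def2-TZVP//B3LYP-D3(BJ)/def2-SVP in the gas phase, in electronic energy, above the separated molecules. Between its two sides lies a -52.0 kcal/mol reaction energy at ωB97X-D/def2-TZVP//B3LYP-D3(BJ)/def2-SVP in the gas phase, in electronic energy, between the separate, relaxed molecules of the two sides. Against the starting level, going from B3LYP-D3(BJ)/def2-SVP to ωB97X-D/def2-TZVP//B3LYP-D3(BJ)/def2-SVP, in electronic energy in the gas phase, raises the barrier, counted from the separated molecules, by 7.8 kcal/mol.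

And ωB97M-V/def2-TZVP? This single point yields a barrier of 9.3 kcal/mol at ωB97M-V/def2-TZVP//B3LYP-D3(BJ)/def2-SVP in the gas phase, in electronic energy, above the separated molecules. For the two sides, the computed value is a -54.5 kcal/mol reaction energy at ωB97M-V/def2-TZVP//B3LYP-D3(BJ)/def2-SVP in the gas phase, in electronic energy, between the separate, relaxed molecules of the two sides. Once again the shift has to be named: going from B3LYP-D3(BJ)/def2-SVP to ωB97M-V/def2-TZVP//B3LYP-D3(BJ)/def2-SVP, in electronic energy in the gas phase, raises the barrier, counted from the separated molecules, by 6.4 kcal/mol.

One name remains, PBE0-D3(BJ)/def2-SVP. What does it do to the barrier? Going from B3LYP-D3(BJ)/def2-SVP to PBE0-D3(BJ)/def2-SVP//B3LYP-D3(BJ)/def2-SVP, in electronic energy in the gas phase, moves the barrier, counted from the separated molecules, by 1.0 kcal/mol: the two values count as about the same. The two sides come out with a -62.0 kcal/mol reaction energy at PBE0-D3(BJ)/def2-SVP//B3LYP-D3(BJ)/def2-SVP in the gas phase, in electronic energy, between the separate, relaxed molecules of the two sides. From where is the barrier counted, though: from the separated molecules, or from the complex of the two partners? The computed step has a barrier of 1.9 kcal/mol at PBE0-D3(BJ)/def2-SVP//B3LYP-D3(BJ)/def2-SVP in the gas phase, in electronic energy, above the separated molecules, and beside it a barrier of 17.3 kcal/mol at PBE0-D3(BJ)/def2-SVP//B3LYP-D3(BJ)/def2-SVP in the gas phase, in electronic energy, above the complex of the two partners. The depth of the complex is no sharp number here: in a double-zeta basis close partners borrow each other's basis functions, and that lowers both the complex and the transition state by a few kcal/mol against the separated molecules.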